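Let us start with the bonds, and you can follow them on the labelled structure `C=C[N:5](O)[CH2:4][CH2:7]C`. C4-H4 breaks. C4-C7 breaks as well. C7-H4 forms. Look at what that does: the hydrogen H4 leaves C4 and lands on the neighbouring carbon C7, while C7 itself lets go of C4. What comes off? C7 carries a methyl group, and with H4 attached it departs as ethane, `CC`. What stays? The fragment `[H]/[C-:4]=[N+:5](\O)C=C`, drawn with a negative formal charge on C4 and a positive one on N5, and with the hydroxyl and vinyl groups still on nitrogen. In the drawing, C4-N5 rises to a double bond.

How many atoms take part directly? Three: C4, C7 and H4. At the saddle point these reacting atoms form a ring of three atoms. The saddle point and the minima on both sides of it were optimised at B3LYP-D3(BJ)/def2-SVP, and all other levels are single points on those structures.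

Now you can put the questions. How high is the barrier of such a step? How does the number move when the level changes while the structures stay as they are? And what does the dispersion term do to it?

You need a convention before any energy: what follows is electronic energy at B3LYP-D3(BJ)/def2-SVP in the gas phase wherever nothing else is named, with each barrier counted from the minimum at the reactant end of the path. For the barrier the calculation gives this result: with the saddle point and the minima on both sides kept as optimised at B3LYP-D3(BJ)/def2-SVP, the barrier in electronic energy above the minimum at the reactant end of the path in the gas phase comes to 74.6 kcal/mol at B3LYP/def2-SVP, 80.2 kcal/mol at M06-2X/def2-TZVP, 80.1 kcal/mol at ωB97M-V/def2-TZVP and 74.6 kcal/mol at B3LYP-D3(BJ)/def2-SVP.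

Next you turn to the reaction energies, taking the levels in the same order. Without the dispersion term the calculation gives a reaction energy of 49.0 kcal/mol in electronic energy between the minima at the two ends of the path at B3LYP/def2-SVP//B3LYP-D3(BJ)/def2-SVP in the gas phase. With it you get a reaction energy of 51.0 kcal/mol in electronic energy between the minima at the two ends of the path at B3LYP-D3(BJ)/def2-SVP in the gas phase. The second functional yields a reaction energy of 52.2 kcal/mol in electronic energy between the minima at the two ends of the path at M06-2X/def2-TZVP//B3LYP-D3(BJ)/def2-SVP in the gas phase. The third yields a reaction energy of 50.5 kcal/mol in electronic energy between the minima at the two ends of the path at ωB97M-V/def2-TZVP//B3LYP-D3(BJ)/def2-SVP in the gas phase.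

Now the shifts against the level of the geometry. What about dispersion? According to the calculation, at B3LYP-D3(BJ)/def2-SVP, in electronic energy, the D3(BJ) dispersion term moves the barrier, counted from the minimum at the reactant end of the path, by 0.0 kcal/mol, which counts as about the same. Then the change of functional and basis set: the calculation finds that going from B3LYP-D3(BJ)/def2-SVP to M06-2X/def2-TZVP//B3LYP-D3(BJ)/def2-SVP, in electronic energy in the gas phase, raises the barrier, counted from the minimum at the reactant end of the path, by 5.6 kcal/mol. And for the remaining level it finds that going from B3LYP-D3(BJ)/def2-SVP to ωB97M-V/def2-TZVP//B3LYP-D3(BJ)/def2-SVP, in electronic energy in the gas phase, raises the barrier, counted from the minimum at the reactant end of the path, by 5.5 kcal/mol.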